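Look at what the drawing tells you before any number: `COC[C:7]#[N+:6][S-:3].CS[CH:2]=[CH2:9]>>COC[C:7]1=[N:6][S:3][C@H:2](SC)[CH2:9]1`. Which groups sit on the reacting atoms? C7 carries a methoxymethyl group, C2 carries the methylthio group, and C9 is a plain methylene end. Two bonds form here, C7-C9 and S3-C2. Now change one thing: `[CH:7]#[N+:6][S-:3].CS[CH:2]=[CH2:9]>>CS[C@@H:2]1[S:3][N:6]=[CH:7][CH2:9]1` has a hydrogen on C7 in place of the methoxymethyl group. You can see that the change sits directly on an atom that gains a bond. The alkene partner is untouched.

What would you guess from the structures alone? The forecaster reasoned that a hydrogen leaves C7 exposed to the incoming alkene. It expected the methoxymethyl group to brush against the hydrogens on C9 as C7-C9 forms. The forecaster judged that the weak donation from its alkyl carbon and the pull of its oxygen would largely cancel. The forecaster concluded that the hydrogen member should have the lower barrier and guessed a gap between the two.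

Now for the energies: what follows is electronic energy at ωB97M-V/def2-TZVP on geometries from B3LYP-D3(BJ)/def2-SVP in the gas phase wherever nothing else is named, with each barrier counted from the separated molecules. On the order of the two members, the blind forecast that the hydrogen member would have the lower barrier does not hold: the barrier in electronic energy above the separated molecules at ωB97M-V/def2-TZVP//B3LYP-D3(BJ)/def2-SVP in the gas phase for the methoxymethyl member, 4.4 kcal/mol, is lower than that for the hydrogen member, 6.5 kcal/mol. The blind forecast of 1.5 kcal/mol for the gap by which the hydrogen member would lie below the other, both barriers taken in electronic energy above the separated molecules at ωB97M-V/def2-TZVP//B3LYP-D3(BJ)/def2-SVP in the gas phase, came out 3.6 kcal/mol too large. Read from one member to the other, the barrier in electronic energy above the separated molecules at ωB97M-V/def2-TZVP//B3LYP-D3(BJ)/def2-SVP in the gas phase of the methoxymethyl member lies 2.1 kcal/mol below that of the hydrogen member.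

What do you find at the two transition states? Take C7-C9 to begin with, the bond that forms at the atom carrying the change, and then S3-C2. You need one convention for this: the charges are IAO charges and the bond orders are of Wiberg's kind, in the IAO basis, at B3LYP-D3(BJ)/def2-SVP. As for the position on the path, the transition state is early in both members. Bond by bond, and atom by atom, the two members are about the same in the share of its change in bond order that C7-C9 has made, the share of its change in bond order that S3-C2 has made, the charge on S3, the charge on C9 and the charge on C2, all at the transition state.

And C7, the atom that carries the changed group? There the charge on C7 at the transition state of the hydrogen member, -0.04 e, is more negative than that at the transition state of the methoxymethyl member, 0.09 e.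

Where does the step end? The reaction energy in electronic energy between the separate, relaxed molecules of the two sides at ωB97M-V/def2-TZVP//B3LYP-D3(BJ)/def2-SVP in the gas phase for the hydrogen member, -54.5 kcal/mol, and that for the methoxymethyl member, -54.9 kcal/mol, are about the same.

Finally, set the first pair of barriers beside this pair: the barrier in electronic energy above the separated molecules at B3LYP-D3(BJ)/def2-SVP in the gas phase for the hydrogen member, 0.3 kcal/mol, is higher than that for the methoxymethyl member, -2.6 kcal/mol.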